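In `C/[C:3](=[N:7]/[CH:4]=[CH:8]/O)[C:5](N)=O>>C[C-:3]=[N+:7]=[CH:4][CH:8](O)[C:5](N)=O` the bond to make is C5-C8 and the bond to break is C5-C3. Sorted by what happens to the bonds, this step stands with steps that start from one molecule, from a public data set, recomputed alike, in which likewise a carbon-carbon bond forms, a carbon-carbon bond breaks, a carbon-nitrogen single bond becomes a double bond and a carbon-carbon double bond becomes a single bond. Membership goes by the changing bonds and by which of them share an atom, not by what else the molecule bears; the largest member has 9 non-hydrogen atoms. The reactant is an open chain with no ring in it. C3 carries a methyl group and the carbonyl carbon C5 of a primary amide, and it is double-bonded to N7. N7 is singly bonded to C4, which bears one hydrogen and is double-bonded to C8. C8 bears one hydrogen and a hydroxyl group. The atoms C3, N7, C4 and C8 make an unbroken chain with C3 and C8 at its ends, three bonds apart, and C5 has to pass from one end of that chain to the other. C8-C4 drops to a single bond. C4-N7 rises to a double bond. In the product `C[C-:3]=[N+:7]=[CH:4][CH:8](O)[C:5](N)=O`, C8 is a saturated carbon bearing the amide group, the hydroxyl group, one hydrogen and C4. C3 is left with the methyl group and a formal negative charge, and N7 has a formal positive charge between double bonds to C3 and C4. The two species are isomers, and the two formal charges of the product cancel. Electronic energies in the gas phase, barriers from the minimum at the reactant end of the path; both levels on geometries from B3LYP-D3(BJ)/def2-SVP. Between B3LYP-D3(BJ)/def2-SVP and ωB97M-V/def2-TZVP this step's barrier moves by +1.4 kcal/mol: from 55.7 kcal/mol to 57.1 kcal/mol. That move has a median of +5.1 kcal/mol in its class (38 steps computed alike) and runs from +2.8 kcal/mol to +7.4 kcal/mol in eight of ten: this step lies under the lower end of that span. With the median of the class added, the barrier at B3LYP-D3(BJ)/def2-SVP met the one at ωB97M-V/def2-TZVP within 2.3 kcal/mol in eight of ten or more of the counted steps; the same sum and allowance serve for a next step computed alike. Taken as it is, this step's barrier at B3LYP-D3(BJ)/def2-SVP misses the one at ωB97M-V/def2-TZVP by 1.4 kcal/mol; with the median added the sum reads 60.8 kcal/mol and misses by 3.7 kcal/mol: outside the allowance; for this one step adding the median widens the miss. The 38 steps counted include this step.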